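`C[NH:3][CH:2](C)[CH2:8][CH:7]=O`

A: Begin with the ring in which the bonds change: N3, C2, C8 and C7, four atoms at the saddle point. The whole step is `C[NH:3][CH:2](C)[CH2:8][CH:7]=O>>C[CH:2]=[CH2:8].C[NH:3][CH:7]=O`.

B: Read it off the reactant for me.

A: In `C[NH:3][CH:2](C)[CH2:8][CH:7]=O` the amine nitrogen N3 sits on C2, which also bears a methyl group. C2 is bonded to the methylene C8, and C8 to the aldehyde carbon C7. The N3-C7 bond forms. The C8-C7 bond breaks, and the C2-N3 bond breaks as well. C2-C8 rises to a double bond.

B: So the chain falls into two molecules.

A: Yes. C2 and C8 leave as `C=CC`. N3 and C7 leave as `CNC=O`.

B: Two bonds break and one forms, all in a single step through that ring of four. How high is the saddle point, and how does the number differ from one level to another?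

A: The convention comes before any energy: barriers are counted from the minimum at the reactant end of the path; unless something else is named they are given in electronic energy, in the gas phase, at B3LYP-D3(BJ)/def2-SVP. The saddle point and the minima on both sides were optimised at B3LYP-D3(BJ)/def2-SVP, and each of the other levels is a single point on those structures.

B: Then give me the shifts, beginning with the neighbouring level in the same basis set.

A: For that one, set against B3LYP-D3(BJ)/def2-SVP, B3LYP/def2-SVP//B3LYP-D3(BJ)/def2-SVP moves the barrier, counted from the minimum at the reactant end of the path, by 0.3 kcal/mol, which counts as about the same, both in electronic energy in the gas phase.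

B: And the two levels with the triple-zeta basis set?

A: Taking them in turn, set against B3LYP-D3(BJ)/def2-SVP, M06-2X/def2-TZVP//B3LYP-D3(BJ)/def2-SVP raises the barrier, counted from the minimum at the reactant end of the path, by 3.7 kcal/mol, both in electronic energy in the gas phase. For the other one, set against B3LYP-D3(BJ)/def2-SVP, ωB97M-V/def2-TZVP//B3LYP-D3(BJ)/def2-SVP raises the barrier, counted from the minimum at the reactant end of the path, by 3.8 kcal/mol, both in electronic energy in the gas phase.

B: Now the barriers themselves, in the same order of levels.

A: For this fragmentation the barrier in electronic energy above the minimum at the reactant end of the path in the gas phase, always with the saddle point and the minima on both sides as optimised at B3LYP-D3(BJ)/def2-SVP, comes to 55.1 kcal/mol at B3LYP-D3(BJ)/def2-SVP, 55.4 kcal/mol at B3LYP/def2-SVP, 58.8 kcal/mol at M06-2X/def2-TZVP and 58.9 kcal/mol at ωB97M-V/def2-TZVP.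

B: What about the two ends of the path? How do the product pair and the reactant stand in energy?

A: At the geometry's own level the calculation finds a reaction energy of -1.1 kcal/mol in electronic energy between the minima at the two ends of the path at B3LYP-D3(BJ)/def2-SVP in the gas phase. Next in the order stands a reaction energy of -3.0 kcal/mol in electronic energy between the minima at the two ends of the path at B3LYP/def2-SVP//B3LYP-D3(BJ)/def2-SVP in the gas phase.

B: And the remaining two?

A: One single point yields a reaction energy of 0.8 kcal/mol in electronic energy between the minima at the two ends of the path at M06-2X/def2-TZVP//B3LYP-D3(BJ)/def2-SVP in the gas phase. The other comes out with a reaction energy of 1.3 kcal/mol in electronic energy between the minima at the two ends of the path at ωB97M-V/def2-TZVP//B3LYP-D3(BJ)/def2-SVP in the gas phase.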